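`CS(=O)(=O)/[CH:3]=[CH:1]/[CH:4]=[CH2:5].C[C:7]#[C:6]C#N`

The diene chain carries its only group at one end: C3 bears the methylsulfonyl group, while C5 is a methylene end with no substituent. The alkyne has different groups on its two carbons: C6 bears the cyano group and C7 bears a methyl group. The step as drawn is `CS(=O)(=O)/[CH:3]=[CH:1]/[CH:4]=[CH2:5].C[C:7]#[C:6]C#N>>CS(=O)(=O)[C@@H:3]1[CH:1]=[CH:4][CH2:5][C:7](C)=[C:6]1C#N`. The step drawn here, read from left to right, is a Diels-Alder reaction with an alkyne as the dienophile. Two new bonds form, C5-C7 and C3-C6, and they close a six-membered ring. In that ring, C1-C3 drops to a single bond, C5-C4 drops to a single bond, and C4-C1 rises to a double bond, while C7-C6 goes from a triple bond to a double bond.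

How high is the barrier of this step, and which number deserves that name? How far does the number move with the kind of energy, with the level of theory and with the medium? A starting convention comes first: unless the sentence names something else, read every energy as electronic energy at ωB97M-V/def2-TZVP on geometries from B3LYP-D3(BJ)/def2-SVP in the gas phase and every barrier as measured from the separated molecules. On that convention, the calculation finds a barrier of 27.0 kcal/mol at ωB97M-V/def2-TZVP//B3LYP-D3(BJ)/def2-SVP in the gas phase, in electronic energy, above the separated molecules.

The kinds of energy come next, one term at a time. The first term to enter brings a barrier of 28.4 kcal/mol at ωB97M-V/def2-TZVP//B3LYP-D3(BJ)/def2-SVP in the gas phase, in electronic energy with zero-point energy, above the separated molecules. The enthalpy of activation is the enthalpy of the saddle point minus that of the separated reactants, which is the electronic difference plus the zero-point and thermal terms. For this step, the thermal terms bring a barrier of 27.6 kcal/mol at ωB97M-V/def2-TZVP//B3LYP-D3(BJ)/def2-SVP in the gas phase, in enthalpy, above the separated molecules. The next quantity in the sequence is a barrier of 40.3 kcal/mol at ωB97M-V/def2-TZVP//B3LYP-D3(BJ)/def2-SVP in the gas phase, in free energy (harmonic, 1 atm), above the separated molecules. A separate treatment of the low modes gives a barrier of 41.1 kcal/mol at ωB97M-V/def2-TZVP//B3LYP-D3(BJ)/def2-SVP in the gas phase, in free energy (low modes after Grimme, 1 atm), above the separated molecules. A change of standard state yields a barrier of 38.4 kcal/mol at ωB97M-V/def2-TZVP//B3LYP-D3(BJ)/def2-SVP in the gas phase, in free energy (harmonic, 1 M), above the separated molecules. With the low-mode treatment kept, the same change yields a barrier of 39.2 kcal/mol at ωB97M-V/def2-TZVP//B3LYP-D3(BJ)/def2-SVP in the gas phase, in free energy (low modes after Grimme, 1 M), above the separated molecules.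

The structures can stay fixed while the method changes. Keeping the structures of the saddle point and of the minima on both sides as B3LYP-D3(BJ)/def2-SVP gave them, the barrier in electronic energy above the separated molecules in the gas phase is 19.0 kcal/mol at B3LYP-D3(BJ)/def2-SVP, 28.4 kcal/mol at B3LYP/6-31G(d), 17.8 kcal/mol at PBE0-D3(BJ)/def2-SVP and 27.0 kcal/mol at ωB97M-V/def2-TZVP. Each shift can also be stated against the level that supplied the geometries. In electronic energy in the gas phase, the change from B3LYP-D3(BJ)/def2-SVP to B3LYP/6-31G(d)//B3LYP-D3(BJ)/def2-SVP raises the barrier, counted from the separated molecules, by 9.4 kcal/mol. In electronic energy in the gas phase, the change from B3LYP-D3(BJ)/def2-SVP to PBE0-D3(BJ)/def2-SVP//B3LYP-D3(BJ)/def2-SVP lowers the barrier, counted from the separated molecules, by 1.2 kcal/mol.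

The medium is the last variable, tried with two continuum models for each of two solvents. At B3LYP-D3(BJ)/def2-SVP, in electronic energy, a conductor-like polarizable continuum model of acetonitrile in place of the gas phase moves the barrier, counted from the separated molecules, by 0.8 kcal/mol: the two values count as about the same, and at B3LYP-D3(BJ)/def2-SVP, in electronic energy, the SMD (solvation model based on density) continuum model of acetonitrile in place of the gas phase moves the barrier, counted from the separated molecules, by 0.2 kcal/mol: the two values count as about the same. At B3LYP-D3(BJ)/def2-SVP, in electronic energy, a conductor-like polarizable continuum model of toluene in place of the gas phase moves the barrier, counted from the separated molecules, by 0.5 kcal/mol: the two values count as about the same, and at B3LYP-D3(BJ)/def2-SVP, in electronic energy, the SMD (solvation model based on density) continuum model of toluene in place of the gas phase moves the barrier, counted from the separated molecules, by 0.7 kcal/mol: the two values count as about the same.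

The path ends at `C[C:7]1=[C:6](C#N)[C@H:3](S(C)(=O)=O)[CH:1]=[CH:4][CH2:5]1`, with the methylsulfonyl group on C3, the cyano group on C6 and the methyl group on C7. The step has a -64.7 kcal/mol reaction energy at B3LYP-D3(BJ)/def2-SVP in the gas phase, in electronic energy, between the minima at the two ends of the path. It also has a -64.2 kcal/mol reaction energy at ωB97M-V/def2-TZVP//B3LYP-D3(BJ)/def2-SVP in the gas phase, in electronic energy, between the minima at the two ends of the path.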